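Question: for the step `Fc1ccc([C:5]#[N+:3][CH2-:1])cc1.c1csc([C:9]#[CH:6])c1>>Fc1ccc([C:5]2=[N:3][CH2:1][CH:6]=[C:9]2c2cccs2)cc1`, how high is the barrier at each level of theory on offer, and how far does each level stand from the level of the geometry?

In the first molecule, C1 is a methylene end with a formal negative charge. It is bonded to N3, which carries the formal positive charge, and N3 is triple-bonded to C5. C5 bears the fluorophenyl group, with the fluorine para to C5. In the second molecule, C9 and C6 share a triple bond. C9 bears the thiophene ring, attached through a ring carbon next to sulfur, and C6 carries a hydrogen. Two bonds form, C5-C9 and C1-C6. The product holds a five-membered ring of C5, N3, C1, C6 and C9, and C9-C6 and N3-C5 are drawn double there. As drawn, from left to right, this step is a 1,3-dipolar cycloaddition of a nitrile ylide to an alkyne.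

The saddle point and the minima on both sides were optimised at B3LYP-D3(BJ)/def2-SVP, and every other level is a single point on those geometries. How high is the barrier at the geometry's own level? What do the single points give? How large is each shift? The setting, unless another is named: electronic energy, B3LYP-D3(BJ)/def2-SVP, the gas phase, with a barrier measured from the separated molecules.

The geometry's own level gives a 3.0 kcal/mol barrier in electronic energy above the separated molecules at B3LYP-D3(BJ)/def2-SVP in the gas phase. The first single point comes to a 12.2 kcal/mol barrier in electronic energy above the separated molecules at B3LYP/def2-SVP//B3LYP-D3(BJ)/def2-SVP in the gas phase. Next come two levels that share a functional and differ in basis set. One of them yields a 5.8 kcal/mol barrier in electronic energy above the separated molecules at M06-2X/6-311+G(d,p)//B3LYP-D3(BJ)/def2-SVP in the gas phase. The other yields a 7.1 kcal/mol barrier in electronic energy above the separated molecules at M06-2X/def2-TZVP//B3LYP-D3(BJ)/def2-SVP in the gas phase. The last single point stands at a 6.6 kcal/mol barrier in electronic energy above the separated molecules at ωB97X-D/6-311+G(d,p)//B3LYP-D3(BJ)/def2-SVP in the gas phase.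

Now the two ends of the step. The series opens with a reaction energy of -91.1 kcal/mol in electronic energy between the separate, relaxed molecules of the two sides at B3LYP-D3(BJ)/def2-SVP in the gas phase. The first single point has a reaction energy of -81.8 kcal/mol in electronic energy between the separate, relaxed molecules of the two sides at B3LYP/def2-SVP//B3LYP-D3(BJ)/def2-SVP in the gas phase. The pair with the shared functional opens with a reaction energy of -92.2 kcal/mol in electronic energy between the separate, relaxed molecules of the two sides at M06-2X/6-311+G(d,p)//B3LYP-D3(BJ)/def2-SVP in the gas phase. Its second member has a reaction energy of -89.9 kcal/mol in electronic energy between the separate, relaxed molecules of the two sides at M06-2X/def2-TZVP//B3LYP-D3(BJ)/def2-SVP in the gas phase. The last single point closes the series with a reaction energy of -96.0 kcal/mol in electronic energy between the separate, relaxed molecules of the two sides at ωB97X-D/6-311+G(d,p)//B3LYP-D3(BJ)/def2-SVP in the gas phase.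

What remains is the shift of each barrier against the geometry's own level, in the same order. For the first single point, from B3LYP-D3(BJ)/def2-SVP to B3LYP/def2-SVP//B3LYP-D3(BJ)/def2-SVP the barrier, counted from the separated molecules, rises by 9.2 kcal/mol; both barriers are in electronic energy in the gas phase. For the first member of the pair, from B3LYP-D3(BJ)/def2-SVP to M06-2X/6-311+G(d,p)//B3LYP-D3(BJ)/def2-SVP the barrier, counted from the separated molecules, rises by 2.8 kcal/mol; both barriers are in electronic energy in the gas phase. For its second member, from B3LYP-D3(BJ)/def2-SVP to M06-2X/def2-TZVP//B3LYP-D3(BJ)/def2-SVP the barrier, counted from the separated molecules, rises by 4.1 kcal/mol; both barriers are in electronic energy in the gas phase. For the last single point, from B3LYP-D3(BJ)/def2-SVP to ωB97X-D/6-311+G(d,p)//B3LYP-D3(BJ)/def2-SVP the barrier, counted from the separated molecules, rises by 3.6 kcal/mol; both barriers are in electronic energy in the gas phase.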